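The bonds to make in `C[CH:2]=[N+:8]=[N-:9].COC(=O)[C:6]1=[CH:5]C(=O)C=CC1=O>>COC(=O)[C@:6]12C(=O)C=CC(=O)[C@H:5]1[C@H:2](C)[N:8]=[N:9]2` are C2-C5 and N9-C6. Two bonds form, and no atom leaves either partner. What gives way lies in the multiple bonds: C2-N8 drops to a single bond, and C5-C6 drops to a single bond.

What does the first partner bring? In `C[CH:2]=[N+:8]=[N-:9]` the atoms C2, N8 and N9 stand in a row. C2 carries the methyl group and one hydrogen, N8 bears the formal positive charge, and N9 bears the formal negative charge. The two ends of this row, C2 and N9, are the atoms that take on new neighbours. N8 takes on none.

What does the second partner bring? In `COC(=O)[C:6]1=[CH:5]C(=O)C=CC1=O` the atoms C5 and C6 are the two carbons of a double bond in a six-membered ring. C6 carries the ester group and is joined to one ring carbonyl. C5 carries a hydrogen and is joined to the other ring carbonyl. The ring holds a further carbon-carbon double bond, which bears no label and stands unchanged in the product as drawn.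

Which end goes to which carbon? C2 joins C5, the ring carbon with the hydrogen, and N9 joins C6, the ring carbon with the ester group.

What stands at the end? In `COC(=O)[C@:6]12C(=O)C=CC(=O)[C@H:5]1[C@H:2](C)[N:8]=[N:9]2` the atoms C2, N8, N9, C6 and C5 make up a new ring, fused to the old one along C5-C6. C6 now has four neighbours besides no hydrogen: the ester carbon, a ring carbonyl carbon, C5 and N9. N8 and N9 are joined by a double bond, and the formal charges are gone. C2, C5 and C6 are drawn as stereocentres.

Both new bonds belong to the same step, and at its saddle point the reacting atoms form a ring of five atoms.

Energies are electronic, at B3LYP-D3(BJ)/def2-SVP; the barrier is counted from the complex of the two partners; each number in a solvent rests on single points at the gas-phase geometries and is set against the gas phase; 0.5 kcal/mol or less counts as about the same.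

This saddle point has a barrier of 5.9 kcal/mol in the gas phase.

The conductor-like model lowers the barrier by 2.2 kcal/mol in acetonitrile and lowers it by 1.1 kcal/mol in toluene.

SMD lowers the barrier by 1.5 kcal/mol in acetonitrile and lowers it by 0.3 kcal/mol in toluene: the second counts as about the same as in the gas phase.

For toluene SMD leaves the barrier 0.8 kcal/mol above the conductor-like model's, the larger of the two gaps between the models.

The charges are IAO charges.

The labelled atoms are the diazo carbon C2, the diazo nitrogens N8 and N9, and the ring carbons C5 and C6; at them C2-C5 and N9-C6 form, C2-N8 and C5-C6 drop to a single bond, and N8-N9 is drawn double on both sides.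

Signs aside, the labelled atoms bear 0.18 e less charge at the transition state than at the reactant end of the path.

Take 100 steps computed alike whose labelled atoms bear over 0.10 e less charge, signs aside, at the transition state: acetonitrile in the conductor-like model lowers the barrier in 31 of them, leaves it about the same in 36 and raises it in 33; this step is among the 31 with the lower barrier; in SMD acetonitrile lowers this step's barrier.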